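`CS[C:2](=[S:4])[O:6][CH2:5][CH2:3]c1ccncc1`

H3-S4 has to form, while H3-C3 and C5-O6 have to break, in `CS[C:2](=[S:4])[O:6][CH2:5][CH2:3]c1ccncc1>>CS[C:2]([SH:4])=[O:6].c1cc([CH:3]=[CH2:5])ccn1`.

The step drawn here, read from left to right, is a Chugaev elimination.

What is the reactant? The reactant `CS[C:2](=[S:4])[O:6][CH2:5][CH2:3]c1ccncc1` is a xanthate ester, neutral as drawn. C2 carries a methylthio group, a double bond to S4 and a single bond to O6. From O6 a two-carbon chain runs through C5, a methylene, to C3, a second methylene, which bears a pyridine ring at the ring carbon opposite the nitrogen. H3 is one of the two hydrogens on C3.

What stands on the product side? Two neutral molecules stand there. One is the vinylpyridine `[CH2:5]=[CH:3]c1ccncc1`, in which C3-C5 rises to a double bond; C3 bears the ring and C5 is the methylene end. The other is `CS[C:2](=[O:6])[SH:4]`, in which O6-C2 rises to a double bond and C2-S4 drops to a single bond.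

Where does H3 end up? It passes from C3 to S4, which is a thiol sulfur on C2 in this product, and C2 also bears the methylthio group.

All energies are electronic energies in the gas phase; the two levels differ in how the energy is computed, not in the structures: the geometries are those of B3LYP-D3(BJ)/def2-SVP; each reaction energy is taken between the separate, relaxed molecules of the two sides.

For this step the calculation gives a reaction energy of 12.3 kcal/mol at M06-2X/def2-TZVP and of 11.5 kcal/mol at ωB97M-V/def2-TZVP: a shift of -0.8 kcal/mol.

In this class, with 148 steps counted, the median shift is -0.8 kcal/mol, with eight of ten between -1.5 kcal/mol and -0.3 kcal/mol; this step is among those counted and lies inside that span.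

Given a further step of the class, its reaction energy at M06-2X/def2-TZVP less 0.8 kcal/mol stands for the one at ωB97M-V/def2-TZVP, give or take 0.7 kcal/mol (how far that span reaches from its median); it is the shift's spread that the margin measures: how near either level comes to the true value is another matter.

On this step 12.3 kcal/mol less 0.8 kcal/mol gives 11.5 kcal/mol, which is the value computed at ωB97M-V/def2-TZVP to the tenth.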